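`N#Cc1cccc([C@@H:7]([F:6])[CH2:2][SiH3:4])c1>>N#Cc1cccc([CH:7]=[CH2:2])c1.[F:6][SiH3:4]`

`c1ccc([C@H:7]([F:6])[CH2:2][SiH3:4])nc1>>[F:6][SiH3:4].c1ccc([CH:7]=[CH2:2])nc1`

The pair shown is made of two reactions of a single class: from left to right as drawn, a four-centre beta-elimination of a 2-substituted ethylsilane each time.

The 3-cyanophenyl member and the 2-pyridyl member share one reacting unit: the two carbons C2 and C7, with F6 on C7 and Si4 on C2. On the left-hand side of each reaction stands a single molecule, in which C7 bears the fluorine and a ring, and C2 is a methylene carbon between C7 and the silyl group. On the right-hand side stand two molecules: a ring compound carrying a vinyl group made of C7 and C2, and fluorosilane, which holds Si4 and F6. The right-hand side has the Si4-F6 bond, which is absent on the left-hand side, and C2-C7 rises to a double bond. The bonds Si4-C2 and C7-F6 are gone. The one group that is changed is the ring on C7: a phenyl ring with a cyano group in the 3-cyanophenyl member, a pyridine ring in the 2-pyridyl member. On both sides of each reaction this ring is bonded directly to C7, an atom whose bonds change. The cyano group stands further off, two ring bonds from the ring carbon attached to C7; the pyridine nitrogen is bonded to that ring carbon.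

The reaction energies compared are electronic ones, for the gas phase; which member has the lower, that is the more negative, reaction energy is said only for differences above 1.0 kcal/mol; both reaction energies are defined alike: the difference between the separate, relaxed molecules of the two sides, with the left-hand side subtracted; structures are not part of the comparison: reactants and products are those optimised at B3LYP-D3(BJ)/def2-SVP for both levels. Taken at B3LYP-D3(BJ)/def2-SVP, the reaction energy is -9.6 kcal/mol in the 3-cyanophenyl member's case and -7.3 kcal/mol in the 2-pyridyl member's; the difference comes to 2.3 kcal/mol, and the lower value belongs to the 3-cyanophenyl member. The reaction energies at ωB97M-V/def2-TZVP are -14.3 kcal/mol (the 3-cyanophenyl member) and -12.8 kcal/mol (the 2-pyridyl member): a difference of 1.5 kcal/mol, and the 3-cyanophenyl member lies lower. Run the 2-pyridyl member's reaction forwards and the 3-cyanophenyl member's backwards, on paper: the energy of that exchange is the 2-pyridyl member's reaction energy less the 3-cyanophenyl member's. Between B3LYP-D3(BJ)/def2-SVP and ωB97M-V/def2-TZVP the shifts in reaction energy are -4.7 kcal/mol for the 3-cyanophenyl member, -5.5 kcal/mol for the 2-pyridyl member: the difference goes from +2.3 kcal/mol to +1.5 kcal/mol, a change of 0.8 kcal/mol. Within the class (173 counted pairs from 130 reactions), the median shift of a reaction energy is 2.7 kcal/mol in size, the median change of a difference 0.6 kcal/mol; eight in ten differences change by 1.7 kcal/mol or less; for the 133 pairs that can be ranked at B3LYP-D3(BJ)/def2-SVP, the ranking at ωB97M-V/def2-TZVP is the same in 121, reversed in 1 and too close to call in 11; this pair is part of that count. Given a further pair from this class, the difference at B3LYP-D3(BJ)/def2-SVP is kept as the estimate at ωB97M-V/def2-TZVP, with 1.7 kcal/mol either way covering eight cases out of ten; the ranking is kept in 121 of 133 ranked pairs; one reaction energy alone shifts by 2.7 kcal/mol in the median, at least double the 0.6 kcal/mol of a difference; what is measured is the change of level, not the error of either level. This pair's own difference changes by 0.8 kcal/mol between the two settings, within the rule's 1.7 kcal/mol; the ranking is the same both times: the 3-cyanophenyl member lies lower at B3LYP-D3(BJ)/def2-SVP and at ωB97M-V/def2-TZVP.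

How often such an estimate holds was counted on some computed cases of the class; for further cases it may hold less often.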